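The bonds to be made and broken are read from the labelled reaction `[CH:6]#[N+:4][NH-:2].C[C:8]#[C:7]C=O>>C[c:8]1[nH:2][n:4][cH:6][c:7]1C=O`. The step drawn here, read from left to right, is a 1,3-dipolar cycloaddition of a nitrile imine to an alkyne. The nitrile imine `[CH:6]#[N+:4][NH-:2]` is a chain of three heavy atoms: C6 bears one hydrogen and is joined by a triple bond to N4, and N4 is joined by a single bond to N2, which also bears one hydrogen. As drawn, N4 carries a formal positive charge and N2 a formal negative charge, and the molecule as a whole is neutral. The alkyne `C[C:8]#[C:7]C=O` is a chain of four carbons with a triple bond between C7 and C8. C8 bears a methyl group and C7 bears a formyl group, so neither alkyne carbon carries a hydrogen. Two bonds form. C6-C7 joins the carbon end of the nitrile imine to the alkyne carbon with the formyl group, and N2-C8 joins the nitrogen end to the alkyne carbon with the methyl group. No bond breaks: C6-N4, N4-N2 and C7-C8 all remain as links between the same atoms. The three atoms of the nitrile imine and the two alkyne carbons are the reacting atoms, and at the saddle point they form a ring of five atoms. The product `C[c:8]1[nH:2][n:4][cH:6][c:7]1C=O` holds a new five-membered ring of C6, C7, C8, N2 and N4, with no formal charges as drawn. In that ring C6 bears its hydrogen, C7 the formyl group, C8 the methyl group and N2 its hydrogen, while N4 carries no substituent. In this class two molecules meet at the saddle point; level, geometries and harmonic frequencies: B3LYP-D3(BJ)/def2-SVP; ideal gases, 298.15 K, 1 atm each; barriers count from the separated molecules. From electronic to Gibbs free energy a barrier adds three changes: zero-point energy, thermal enthalpy, and entropy times minus the temperature. 4.0 kcal/mol in electronic energy, 17.2 kcal/mol in free energy: a correction of +13.2 kcal/mol. Two molecules become one unit at the saddle point, so free motion turns into vibration: the entropy term alone comes to +12.5 kcal/mol. Over 108 counted reactions of the class: a median of +12.3 kcal/mol, +11.3 kcal/mol to +13.9 kcal/mol for four in five; here it lies inside that range. A margin of 1.6 kcal/mol around the electronic barrier plus 12.3 kcal/mol took in at least four in five of these reactions: keep it for a further reaction. This reaction's own sum, 16.3 kcal/mol, misses the computed 17.2 kcal/mol by 0.9 kcal/mol: inside the margin.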